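`N#CC[C@H:5]1[CH:1]=[CH:7][CH2:9][O:6][C:4]1=O>>N#CC/[CH:5]=[CH:1]\[CH:7]=[CH2:9].O=[C:4]=[O:6]`

`O=[C:4]1[O:6][CH2:9][CH:7]=[CH:1][C@H:5]1C(F)F>>O=[C:4]=[O:6].FC(F)/[CH:5]=[CH:1]\[CH:7]=[CH2:9]`

As drawn, from left to right, either reaction is a retro-hetero-Diels-Alder loss of carbon dioxide from a 3,6-dihydro-2-pyranone to a diene.

One group separates the two reactants: the cyanomethyl member carries a cyanomethyl group on C5, and the difluoromethyl member carries a difluoromethyl group on that same carbon. The rest of the two drawings is identical. Each reactant is a ring of six atoms, five carbons and one oxygen. Walking round it from C5, the path runs to C1, across the C1-C7 double bond to C7, on to the methylene carbon C9, then to the ring oxygen O6, then to the carbonyl carbon C4, which closes back onto C5. In both members, two ring bonds break, C5-C4 and C9-O6, and no bond forms between atoms that were unbonded. The other ring bonds change their order: C5-C1 rises to a double bond, C7-C9 rises to a double bond, C1-C7 drops to a single bond, and O6-C4 rises to a double bond. The changed group sits directly on C5, an atom at one end of a breaking bond. The products are carbon dioxide, built from C4, O6 and the carbonyl oxygen, and an open-chain diene running C5, C1, C7, C9, with C9 as a methylene end and the group still on C5.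

Both members' barriers are counted from the reactant at its lowest located minimum; which barrier is the lower is said only for gaps over 1.0 kcal/mol; each structure is the one optimised at B3LYP-D3(BJ)/def2-SVP, whatever the level of its energy; the barriers are told in electronic energy, in the gas phase. At B3LYP-D3(BJ)/def2-SVP, the cyanomethyl member has a barrier of 46.8 kcal/mol and the difluoromethyl member one of 47.8 kcal/mol; at 1.0 kcal/mol apart the two are too close to call. The barriers at B3LYP-D3(BJ)/def2-TZVP are 43.4 kcal/mol for the cyanomethyl member and 45.1 kcal/mol for the difluoromethyl member: the two lie 1.7 kcal/mol apart, and the cyanomethyl member has the lower barrier. Going from B3LYP-D3(BJ)/def2-SVP to B3LYP-D3(BJ)/def2-TZVP, the barrier of the cyanomethyl member moves by -3.4 kcal/mol, that of the difluoromethyl member by -2.7 kcal/mol; the gap, the difluoromethyl member's barrier less the cyanomethyl member's, goes from +1.0 kcal/mol to +1.7 kcal/mol: a move of 0.7 kcal/mol. With 387 pairs of 306 reactions of this class counted, the same change of level moves a barrier by 3.0 kcal/mol in the median and a pair's gap by 0.4 kcal/mol, sizes without sign; eight of ten gaps move by 0.8 kcal/mol or less; where the gap is called at B3LYP-D3(BJ)/def2-SVP, in 267 pairs, the order holds at B3LYP-D3(BJ)/def2-TZVP in 244, turns in none and is too close to call in 23; the count holds this pair too. When a further pair of the class is taken up, the gap at B3LYP-D3(BJ)/def2-TZVP is estimated as the gap at B3LYP-D3(BJ)/def2-SVP, plus or minus 0.8 kcal/mol in eight cases of ten; against a gap's 0.4 kcal/mol, a barrier's own median move is 3.0 kcal/mol: twice as much or more; the 0.8 kcal/mol comes from the spread of the gaps' moves and holds nothing of the error of either level. Here the gap moves by 0.7 kcal/mol and so lies within the 0.8 kcal/mol that eight of ten keep; too close to call at B3LYP-D3(BJ)/def2-SVP, the pair's order is called at B3LYP-D3(BJ)/def2-TZVP: the cyanomethyl member has the lower barrier.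

How often such an estimate holds was counted on some computed cases of the class; for further cases it may hold less often.

The barriers are better taken from ωB97M-V/def2-TZVP, which on the same geometries gives 52.3 kcal/mol for the cyanomethyl member and 53.3 kcal/mol for the difluoromethyl member.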